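In the reactant `COc1cccc(C[S:7][O:5][CH2:6][C:4]#[CH:2])c1`, S7 carries a benzylic methylene group, whose aromatic ring bears a methoxy group meta to it, and a single bond to O5. O5 is joined to the methylene carbon C6, C6 to the alkyne carbon C4, and C4 by a triple bond to C2, which ends the chain with one hydrogen. The product `COc1cccc(C[S@@:7]([CH:2]=[C:4]=[CH2:6])=[O:5])c1` is a sulfoxide with an allene on sulfur. As drawn, from left to right, this step is a [2,3]-sigmatropic rearrangement of a propargylic sulfenate to an allenyl sulfoxide. The new bond of the product is C2-S7, which links sulfur to the carbon bearing one hydrogen. The bond that is lost is C6-O5, and O5 is then bound to S7 alone, as the sulfoxide oxygen: O5-S7 rises to a double bond. C4-C6 also rises to a double bond. C2-C4, drawn triple in the reactant, is drawn double in the product, with C4 at the centre of the allene and bonded to no hydrogen. C6 is the terminal methylene carbon of the allene, and C2 is its other end, bearing S7 and one hydrogen. S7 bears three groups in the product, namely the benzylic methylene group, O5 and C2, and it is drawn as a stereocentre with a defined configuration. By reaction energy is meant the difference between the reactant and the product, each at its lowest located minimum; the geometries come from B3LYP-D3(BJ)/def2-SVP and stay the same at both levels; electronic energies in the gas phase are used throughout. From B3LYP-D3(BJ)/def2-SVP to B3LYP-D3(BJ)/def2-TZVP this step's reaction energy goes from 1.4 kcal/mol to -9.9 kcal/mol; that is a shift of -11.3 kcal/mol; the reaction energy's sign turns between the two levels. Within the class, over 89 counted steps, the same change of level shifts the reaction energy by -11.8 kcal/mol in the median, by -12.8 kcal/mol to -11.3 kcal/mol in eight of ten; this step, one of those counted, lies at the upper end of that span. For a further step in this class, take 11.8 kcal/mol off the value at B3LYP-D3(BJ)/def2-SVP, and the result estimates that step's reaction energy at B3LYP-D3(BJ)/def2-TZVP, usually to within 1.0 kcal/mol, that span's farthest reach from its median; such a margin covers the move from one level to the other and says nothing of the error left at the second. For this step the rule yields 1.4 kcal/mol less 11.8 kcal/mol, that is -10.4 kcal/mol; at B3LYP-D3(BJ)/def2-TZVP the calculation gives -9.9 kcal/mol; the difference, 0.5 kcal/mol, is inside the margin.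

How often such an estimate holds was counted on some computed cases of the class; for further cases it may hold less often.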